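Take the reaction as drawn: `CC(C)C[C:6]#[N+:1][N-:4][CH:9]=[CH2:3]>>CC(C)C[C:6]1=[N:1][N:4]=[CH:9][CH2:3]1`. What sits on the reacting atoms? On C6 you find the one substituent of the whole system, an isobutyl group, joined through its methylene carbon; the branch point with the two methyl groups stands one atom away from that carbon. C6 has no hydrogen. N1 and N4 carry nothing beyond their neighbours in the chain. No substituent sits on C9 or C3 either. C9 holds one hydrogen and C3, the methylene end, holds two.

The step drawn here, read from left to right, is a 1,5-electrocyclisation of an N-vinyl nitrile imine.

What is the reactant, then? Read it along the chain, atom by atom. C6 is joined to N1 by a triple bond. N1 bears a formal plus charge and is joined by a single bond to N4. N4 bears a formal minus charge and is joined by a single bond to C9. C9 is joined to C3 by a double bond. That is an open chain of five atoms, with the isobutyl group at the C6 end and the methylene at the other.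

And the product? It is a neutral ring of five atoms: C6, N1, N4, C9 and C3. Walk around it and you meet a double bond between C6 and N1, a single bond between N1 and N4, a double bond between N4 and C9, a single bond between C9 and C3, and a single bond between C3 and C6, which brings you back to the start.

Which bonds change on the way from chain to ring? The two ends of the chain meet: C6-C3 forms, and this new bond closes the ring. It is the one bond that forms, and none breaks. C6-N1 drops from a triple to a double bond. C9-C3 drops to a single bond. N4-C9 rises to a double bond. Both formal charges are gone in the product, and the isobutyl group stays on C6, which is now a ring carbon. C3 is now a ring methylene between C6 and C9.

Counted from the minimum at the reactant end of the path, the energies are electronic, at B3LYP-D3(BJ)/def2-SVP in the gas phase; how far a bond has come is measured by the share made of its change in Wiberg bond order from end to end of the path. The barrier comes to 17.9 kcal/mol, the reaction energy to -36.5 kcal/mol. At the saddle point C6-C3 measures 2.39 Å (bond order 0.33). 26%: so far the forming bond has come at the saddle point; over 104 steps of the class, computed alike, the median is 26%, and the middle eight tenths run from 25% to 28%: this step lies at that median. Of these steps the half with a reaction energy of -39.9 kcal/mol or under has its saddle points at a median of 26%, the other half at 27%: within a point of each other: in this class the two halves do not part; this step is of the less downhill half. Three classes computed alike, in the order of their median reaction energies, each with that median and with the median of how far the bonds have come at its saddle points: this step's own class, 104 steps: -39.9 kcal/mol, 26%; 399 steps of the kind a 1,3-dipolar cycloaddition of a nitrone to an alkene: -20.2 kcal/mol, 39%; 494 steps of the kind a retro-hetero-Diels-Alder loss of carbon dioxide from a 3,6-dihydro-2-pyranone to a diene: -0.4 kcal/mol, 53%. Within 2 points of the median of this step's class: there lie eight of ten or more of its steps, and so much a next step of the class has to allow for. This step's reaction energy is better taken from ωB97M-V/def2-TZVP, which on the same geometries gives -47.1 kcal/mol. At ωB97M-V/def2-TZVP the median reaction energy for this step's class would be about -51 kcal/mol in place of -39.9 kcal/mol.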